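Note to self, substituents come first: in `C[C:7](/[CH:2]=[N:9]/c1ccc(OC(F)(F)F)cc1)=[N+:8]=[N-:3]>>C[c:7]1[cH:2][n:9](-c2ccc(OC(F)(F)F)cc2)[n:3][n:8]1` a methyl group sits on C7, a single hydrogen sits on C2, and N9 carries an aryl ring with a trifluoromethoxy group para to the nitrogen. The step drawn here, read from left to right, is a ring closure of an alpha-diazoimine to a 1,2,3-triazole.

Left side: in `C[C:7](/[CH:2]=[N:9]/c1ccc(OC(F)(F)F)cc1)=[N+:8]=[N-:3]` the reacting part is an open chain of five atoms. C7 is the diazo carbon, double-bonded to N8, and N8 is double-bonded to N3. As drawn, N8 has a formal plus charge and N3 a formal minus charge. N3 is the end of the chain, with N8 as its one neighbour. C7 is joined to C2 by a single bond, and C2 is double-bonded to N9, the imine nitrogen at the other end of the chain.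

Right side: `C[c:7]1[cH:2][n:9](-c2ccc(OC(F)(F)F)cc2)[n:3][n:8]1` is a five-membered ring of two carbons and three nitrogens, drawn with no formal charges. The two chain ends are now bonded to each other: N9-N3 forms and closes the ring. That is the one new connection on the product side, and no connection is gone. N3 now has two neighbours, and N9 has three, counting the aryl ring. In a Kekulé drawing of the ring, C2-C7 rises to a double bond, and N9-C2 and C7-N8 each drop to a single bond.

The geometries come from B3LYP-D3(BJ)/def2-SVP and stay the same at both levels; all energies are electronic energies in the gas phase; by reaction energy is meant the difference between the minima at the two ends of the path. For this step the calculation gives a reaction energy of -19.4 kcal/mol at B3LYP/def2-SVP and of -20.3 kcal/mol at B3LYP-D3(BJ)/def2-SVP: a shift of -0.9 kcal/mol. Within the class, over 38 counted steps, the median shift is -0.9 kcal/mol and eight of ten fall between -1.2 kcal/mol and -0.9 kcal/mol; among those counted, this step lies at the upper end of that span. For a further step in this class, the class's rule gives its reaction energy at B3LYP-D3(BJ)/def2-SVP as the one at B3LYP/def2-SVP less 0.9 kcal/mol, usually to within 0.3 kcal/mol, that span's farthest reach from its median; what the margin covers is the shift's spread among the counted steps, not the error of either level. On this step -19.4 kcal/mol less 0.9 kcal/mol gives -20.3 kcal/mol, which is the value computed at B3LYP-D3(BJ)/def2-SVP to the tenth.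

How often such an estimate holds was counted on some computed cases of the class; for further cases it may hold less often.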